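`O=[C:9]1[CH2:5][C@@H:2](c2ccccc2F)[CH2:1]1`

The reacting atoms carry two groups, a carbonyl oxygen on C9 and a fluorophenyl group on C2, in `O=[C:9]1[CH2:5][C@@H:2](c2ccccc2F)[CH2:1]1>>O=[C:9]=[CH2:5].Fc1ccccc1[CH:2]=[CH2:1]`. As drawn, from left to right, this step is a [2+2] cycloreversion of a cyclobutanone to a ketene and an alkene. The reactant `O=[C:9]1[CH2:5][CH:2](c2ccccc2F)[CH2:1]1` has a four-membered carbocycle made up of C9, C5, C2 and C1, with C9 as its carbonyl carbon. C5 and C1 are methylene carbons, each bonded to C9 on one side and to C2 on the other. C2 bears one hydrogen besides the aryl group, and the fluorine of that group stands on the aryl carbon next to the one bonded to C2. The C5-C2 bond breaks, and the C1-C9 bond breaks. These two bonds share no atom, and each has a methylene carbon at one end: C5 in the first case, C1 in the second. C5-C9 rises to a double bond in the ketene `[CH2:5]=[C:9]=O`, where C9 has one double bond to oxygen and one to C5. C2-C1 rises to a double bond in the alkene `[CH2:1]=[CH:2]c1ccccc1F`, with C1 as its methylene end. Barriers are heights above the reactant at its lowest located minimum; a solvent model enters by single points alone, on the geometries optimised in the gas phase; the level is B3LYP-D3(BJ)/def2-SVP throughout, and the kind of energy is electronic. From a conductor-like polarizable continuum model of acetonitrile to the SMD (solvation model based on density) continuum model of acetonitrile this step's barrier goes from 38.6 kcal/mol to 39.8 kcal/mol, and the shift is +1.2 kcal/mol. Across the 53 steps counted in this class, the barrier shifts by a median of +1.1 kcal/mol, in eight of ten steps by +0.8 kcal/mol to +1.4 kcal/mol; this step belongs to those counted and lies within that span. With a further step of the class in view, to get the barrier in the SMD model of acetonitrile, add 1.1 kcal/mol to the one in the conductor-like model of acetonitrile, plus or minus 0.3 kcal/mol, the farthest that the span runs from its median; the margin is as wide as the shift scatters in the class and says nothing of a model's accuracy. Carried out on this step, the rule gives 38.6 kcal/mol plus 1.1 kcal/mol, that is 39.7 kcal/mol; in the SMD model of acetonitrile the calculation finds 39.8 kcal/mol, so that 0.1 kcal/mol lies between the two, inside the margin; with nothing added the gap would be 1.2 kcal/mol.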